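`[H]/[N:2]=[C:1](/C)[C:3](N(C)C)=[CH2:7].[H][H]`

At the saddle point the reacting atoms N2, C1, C3, C7, Ha and Hb form a ring of six atoms. The case is the addition of `[H][H]` across the two ends of `[H]/N=C(/C)C(=C)N(C)C`, written with labels as `[H]/[N:2]=[C:1](/C)[C:3](N(C)C)=[CH2:7].[H][H]>>CN(C)/[C:3]([CH3:7])=[C:1](\C)[NH2:2]`. In the starting molecule N2 is doubly bonded to C1, C1 is joined to C3, and C3 carries both the dimethylamino group and the terminal methylene carbon C7. The drawn structures fix what has to happen. C7-Ha forms and N2-Hb forms, while Hb-Ha breaks. C1-N2 drops to a single bond, C3-C1 rises to a double bond, and C7-C3 drops to a single bond. The product `C/[C:1]([NH2:2])=[C:3](/[CH3:7])N(C)C` thus bears an amino group on C1 and a new methyl group on C3.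

The saddle point and the minima on both sides of it were optimised at B3LYP-D3(BJ)/def2-SVP in the gas phase; each of the other levels enters as a single point on those structures. Two questions are open. How high is the barrier to this addition? And how does the number differ from level to level for this one saddle point?

On conventions, what follows is electronic energy at B3LYP-D3(BJ)/def2-SVP in the gas phase wherever nothing else is named, with each barrier counted from the separated molecules. For the barrier itself, with the saddle point and the minima on both sides kept as optimised at B3LYP-D3(BJ)/def2-SVP, the barrier in electronic energy above the separated molecules in the gas phase comes to 38.0 kcal/mol at B3LYP-D3(BJ)/def2-SVP, 41.4 kcal/mol at B3LYP/def2-SVP and 45.3 kcal/mol at ωB97M-V/def2-TZVP.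

The contribution of the dispersion term can be isolated: at B3LYP-D3(BJ)/def2-SVP, in electronic energy, the D3(BJ) dispersion term lowers the barrier, counted from the separated molecules, by 3.4 kcal/mol. As for the remaining level, going from B3LYP-D3(BJ)/def2-SVP to ωB97M-V/def2-TZVP//B3LYP-D3(BJ)/def2-SVP, in electronic energy in the gas phase, raises the barrier, counted from the separated molecules, by 7.3 kcal/mol.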